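I start with the drawing, one member at a time. Here is the isopropyl member: `CC(C)[C:6]#[N+:5][O-:9].C[C:8]#[C:1]Br>>CC(C)[c:6]1[n:5][o:9][c:1](Br)[c:8]1C`. C6 carries the isopropyl group. N5 sits between C6 and O9. On the other molecule, C8 carries a methyl group and C1 carries bromine. I note the two new bonds at once: C6-C8 forms and O9-C1 forms. C6, N5, O9, C1 and C8 make a ring of five atoms at the transition state. The product is `C[c:8]1[c:6](C(C)C)[n:5][o:9][c:1]1Br`, with a five-membered ring as drawn. C6-N5 and C8-C1 stand as triple bonds in the reactants and as ring bonds in the product.

Now I look for what varies. The partner `CC#CBr` stays the same in all four members. The change sits on C6, directly on an atom that gains a new bond. I commit to two groups. One member carries an alkyl group on C6, and three carry a halogen-bearing phenyl ring there. The aryl reactants are `[O-:9][N+:5]#[C:6]c1cccc(Cl)c1`, `[O-:9][N+:5]#[C:6]c1cccc(F)c1` and `[O-:9][N+:5]#[C:6]c1ccccc1Cl`. In the 3-chlorophenyl member, chlorine stands two ring bonds away from the ring carbon joined to C6. In the 3-fluorophenyl member, fluorine stands at that same place. In the 2-chlorophenyl member, chlorine stands on the ring carbon right next to the one joined to C6.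

Next I retell what a forecaster made of these drawings, with no numbers in hand. The forecaster reasoned that an aryl ring on C6 would be conjugated with the carbon-nitrogen-oxygen unit. The forecaster expected that this conjugation would have to be partly given up at the transition state. The forecaster reasoned that halogens on the ring would make the carbon end of the dipole more receptive toward C8. The forecaster judged that a meta chlorine would do this a little better than a meta fluorine. The 3-chlorophenyl member should therefore come below the 3-fluorophenyl member. The forecaster mistakenly reasoned that an ortho chlorine would twist the ring out of line with the dipole, so that less conjugation would have to be given up; in fact the dipole is linear in the reactant and stays conjugated with the ring however the ring turns. The forecaster assumed that the methyl on C8 would be too small for the ortho contact to outweigh the supposed advantage. The 2-chlorophenyl member should then have the lowest barrier of the four. The forecaster argued that the isopropyl group would push electron density onto C6 and leave it less receptive toward C8. The forecaster also thought that the two methyl arms would get in the way of the forming C6-C8 bond, where the alkyne methyl also resides. The isopropyl member should then have the highest barrier.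

That is a full ranking, and I want the numbers. One convention goes down ahead of them: unless something else is named, an energy here is an electronic energy at ωB97M-V/def2-TZVP on geometries from B3LYP-D3(BJ)/def2-SVP in the gas phase and a barrier is counted from the separated molecules.

On the order of the four barriers: the blind forecast that the barriers would rise in the order the 2-chlorophenyl member, the 3-chlorophenyl member, the 3-fluorophenyl member and the isopropyl member stays open: the calculation does not settle it: in rising order of the barrier in electronic energy above the separated molecules at ωB97M-V/def2-TZVP//B3LYP-D3(BJ)/def2-SVP in the gas phase: the 2-chlorophenyl member, 17.3 kcal/mol, and the 3-chlorophenyl member, 17.8 kcal/mol, and the 3-fluorophenyl member, 17.9 kcal/mol, and the isopropyl member, 18.0 kcal/mol, about the same. Across the series I read a range of 0.7 kcal/mol between the lowest and the highest value of the barrier in electronic energy above the separated molecules at ωB97M-V/def2-TZVP//B3LYP-D3(BJ)/def2-SVP in the gas phase in the series.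

I want a second set of barriers beside these. The isopropyl member comes in with a barrier of 13.9 kcal/mol in electronic energy above the separated molecules at B3LYP-D3(BJ)/def2-SVP in the gas phase for the isopropyl member. Then comes a barrier of 14.4 kcal/mol in electronic energy above the separated molecules at B3LYP-D3(BJ)/def2-SVP in the gas phase for the 3-chlorophenyl member. Next stands a barrier of 14.5 kcal/mol in electronic energy above the separated molecules at B3LYP-D3(BJ)/def2-SVP in the gas phase for the 3-fluorophenyl member. I also note a barrier of 13.4 kcal/mol in electronic energy above the separated molecules at B3LYP-D3(BJ)/def2-SVP in the gas phase for the 2-chlorophenyl member. The four span a range of 1.1 kcal/mol between the lowest and the highest value of the barrier in electronic energy above the separated molecules at B3LYP-D3(BJ)/def2-SVP in the gas phase in the series.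

What else changes from member to member? I take one quantity at a time, and the reaction energy is my first choice. In rising order of the reaction energy in electronic energy between the separate, relaxed molecules of the two sides at ωB97M-V/def2-TZVP//B3LYP-D3(BJ)/def2-SVP in the gas phase: the 3-chlorophenyl member, -85.5 kcal/mol, and the 3-fluorophenyl member, -85.3 kcal/mol, and the isopropyl member, -85.0 kcal/mol, and the 2-chlorophenyl member, -84.9 kcal/mol, about the same.

My next question is about the two new bonds at the saddle point. One definition is needed here: bond orders are Wiberg bond orders in the IAO basis, at B3LYP-D3(BJ)/def2-SVP. The transition state is early in all four members.

I begin with the alkyl member. C6-C8 stands at 20% of its change in bond order at the transition state of the isopropyl member, and O9-C1 stands at 17% of its change in bond order. At the transition state of the isopropyl member, C6-C8 and O9-C1 are about equally far along.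

Now I go to the ring with chlorine two ring bonds from the junction. C6-C8 stands at 20% of its change in bond order at the transition state of the 3-chlorophenyl member, and O9-C1 stands at 18% of its change in bond order. At the transition state of the 3-chlorophenyl member, C6-C8 and O9-C1 are about equally far along.

Fluorine at that place is my next stop. C6-C8 stands at 20% of its change in bond order at the transition state of the 3-fluorophenyl member, and O9-C1 stands at 18% of its change in bond order. C6-C8 and O9-C1 are about equally far along at the transition state of the 3-fluorophenyl member.

The chlorine beside the junction comes now. C6-C8 stands at 20% of its change in bond order at the transition state of the 2-chlorophenyl member, and O9-C1 stands at 17% of its change in bond order. At the transition state of the 2-chlorophenyl member, C6-C8 and O9-C1 are about equally far along.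

One quantity remains on my list, and it asks how evenly the two new bonds change. The isopropyl member has a synchronicity of 0.91 at the transition state of the isopropyl member. The three aryl members carry a synchronicity of 0.93 at the transition state of the 3-chlorophenyl member, a synchronicity of 0.93 at the transition state of the 3-fluorophenyl member and a synchronicity of 0.93 at the transition state of the 2-chlorophenyl member.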